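Let us begin at the board, with the groups on and next to the reacting atoms in `NN=[N+:3]=[CH-:1].[H]/N=[CH:7]/C>>[H]/N=[C:7](/C)[CH2:1]/[N:3]=N/N`. The steps of its class are taken from two public data sets and computed anew: those in which the same pattern of bonds between the same elements forms, breaks and changes in order. What stands left of the arrow? You have two molecules. The one labelled at C1 and N3 is a chain of one carbon and three nitrogens: C1 carries one hydrogen and a formal negative charge, and it is double-bonded to N3, which carries a formal positive charge. N3 is double-bonded in turn to a further nitrogen, and that one bears an amino group. The other molecule is the imine ethanimine. Its carbon, C7, bears H7 and a methyl group, and it is double-bonded to a nitrogen that holds one hydrogen.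

Which bonds change? Two bonds form, both at C1: C1-H7 and C1-C7. One bond breaks: C7-H7. C1-N3 drops to a single bond. And where does H7 end up? It starts on C7 and ends on C1, in the same step that joins C1 to C7. What shape do the reacting atoms take at the saddle point? Three of the named atoms, C1, C7 and H7, form a ring there, and C1-N3, a bond that changes, lies outside that ring.

What is new in the product, `[H]/N=[C:7](/C)[CH2:1]/[N:3]=N/N`? C1 is now a methylene carbon that joins C7 to N3, and it bears the former H7 beside the hydrogen it already had. C7 bears C1 where H7 stood, and the formal charges of the left side are gone.

Barriers from the separated molecules, in electronic energy, in the gas phase, on geometries optimised at B3LYP-D3(BJ)/def2-SVP. At M06-2X/def2-TZVP this step's barrier is 22.7 kcal/mol, at ωB97M-V/def2-TZVP 21.5 kcal/mol: a move by -1.2 kcal/mol. Eight of ten of the 48 steps of its class computed alike show a move between +0.1 kcal/mol and +1.9 kcal/mol, with a median of +1.0 kcal/mol: this step lies under the lower end of that span. Add the class's median to a barrier at M06-2X/def2-TZVP: in eight of ten or more of these steps the sum lay within 0.9 kcal/mol of the barrier at ωB97M-V/def2-TZVP; on a next step of the class allow for as much. This step's own sum, 23.7 kcal/mol, misses its barrier at ωB97M-V/def2-TZVP by 2.2 kcal/mol: more than the allowance; taken as it is, the barrier at M06-2X/def2-TZVP misses that at ωB97M-V/def2-TZVP by 1.2 kcal/mol; this step is itself among the 48 steps counted.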